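In `C/[C:1](N)=[C:3](/N)C[NH:6][C:2]#N>>C[C@:1](N)([C:2]#N)[C@@:3]1(N)C[NH:6]1`, the double bond joins C1, which bears a methyl group and an amino group, to C3, which bears an amino group and a methylene carbon linked to N6. A class here gathers steps in which the same bonds change; in this step a carbon-carbon bond forms, a carbon-nitrogen bond forms, a carbon-nitrogen bond breaks and a carbon-carbon double bond becomes a single bond; its fellow members are steps that start from one molecule, from two public data sets, recomputed here. Membership goes by the changing bonds and by which of them share an atom, not by what else the molecule bears; the largest member has 10 non-hydrogen atoms. The reactant is an open chain with no ring. Across its double bond, the methyl group on C1 stands trans to the amino group on C3. N6 carries one hydrogen and links the methylene carbon to C2, the carbon of a cyano group. Only the methylene carbon separates N6 from C3, and C2 lies three bonds along the chain from that methylene carbon's neighbour C3 by way of N6. The cyano group changes its point of attachment: N6-C2 breaks and C1-C2 forms. In the same step N6-C3 forms, and C3-C1 drops to a single bond. At the saddle point, C1, C2, N6 and C3 form a ring of four atoms. The product has a new three-membered ring made of C3, N6 and the methylene carbon. C1 now bears the cyano group as well as its methyl and amino groups, and both C1 and C3 are stereocentres as drawn. Electronic energies in the gas phase, barriers from the minimum at the reactant end of the path; both levels on geometries from B3LYP-D3(BJ)/def2-SVP. 57.4 kcal/mol at B3LYP-D3(BJ)/def2-SVP, 57.3 kcal/mol at ωB97M-V/def2-TZVP: this step's barrier moves by -0.1 kcal/mol between the two. The class's own record, 182 steps computed alike: a median move of -1.7 kcal/mol, eight of ten from -3.8 kcal/mol to +2.4 kcal/mol: this step lies inside that span. The class's median move, -1.7 kcal/mol, is smaller than the allowance, so it is the allowance that counts; for a next step of this class computed alike, add the class's median to its barrier at B3LYP-D3(BJ)/def2-SVP and allow 4.1 kcal/mol either way for the barrier at ωB97M-V/def2-TZVP: in the class itself that held for eight of ten or more of the steps. Taken as it is, this step's barrier at B3LYP-D3(BJ)/def2-SVP misses the one at ωB97M-V/def2-TZVP by 0.1 kcal/mol; the sum with the median, 55.7 kcal/mol, is 1.6 kcal/mol off, within the allowance; here the barrier at B3LYP-D3(BJ)/def2-SVP taken as it is lies nearer than the sum. This step belongs to the 182 steps counted.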